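`N#CC[N:6]=[N+:7]=[N-:4].CC[C:2]#[C:1]C>>CC[c:2]1[n:4][n:7][n:6](CC#N)[c:1]1C`

`N#CC[N:6]=[N+:7]=[N-:4].C[C:1]#[C:2]C#N>>C[c:1]1[n:6](CC#N)[n:7][n:4][c:2]1C#N`

One class holds both reactions shown: taken from left to right as drawn, either one is a 1,3-dipolar cycloaddition of an azide to an alkyne.

Same in both reactions: the left-hand side holds one azide, a chain N6, N7, N4 with a cyanomethyl group on N6, and one alkyne, with its triple bond between C1 and C2 and a methyl group on C1. The right-hand side of each is a single molecule built around a ring of five atoms, running C1, C2, N4, N7, N6 and back to C1. Two bonds are new on the right, N6-C1 and N4-C2, and they close that ring. No pair of atoms bonded on the left comes apart on the right: the triple bond between C1 and C2 becomes a ring bond, and the azide chain becomes the three-nitrogen stretch of the ring. The one group changed is the substituent on C2: an ethyl group in the ethyl member, a cyano group in the cyano member. Note to self: this cyano group is a separate one from the cyano end of the cyanomethyl group, which both members carry, further off, on the carbon attached to N6. On both sides of each reaction the changed group sits directly on C2, an atom whose bonds change, and on the right that makes it a substituent on the ring carbon bonded to N4.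

Lower means more negative or less positive, and a lower member is named only where the two differ by more than 1.0 kcal/mol; the structures of reactants and products were optimised once, at B3LYP-D3(BJ)/def2-SVP, and both levels use them; right-hand side less left-hand side, taken between the separate, relaxed molecules of the two sides: that is either member's reaction energy; neither the kind of energy nor the medium changes: each number is an electronic reaction energy in the gas phase.

The reaction energies at B3LYP-D3(BJ)/def2-SVP are -73.7 kcal/mol (the ethyl member) and -69.3 kcal/mol (the cyano member); the two differ by 4.4 kcal/mol, with the ethyl member the lower.

At B3LYP-D3(BJ)/def2-TZVP the ethyl member shows a reaction energy of -65.7 kcal/mol, the cyano member one of -62.1 kcal/mol; the ethyl member's reaction energy is the lower of the two, by 3.6 kcal/mol.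

Subtracting the ethyl member's reaction energy from the cyano member's gives the energy of a formal exchange: the cyano member's reaction forwards, the ethyl member's backwards.

The ethyl member's reaction energy shifts by +8.0 kcal/mol between B3LYP-D3(BJ)/def2-SVP and B3LYP-D3(BJ)/def2-TZVP; the cyano member's shifts by +7.2 kcal/mol; the difference between the two changes by 0.8 kcal/mol, from +4.4 kcal/mol to +3.6 kcal/mol.

Within the class (697 counted pairs from 504 reactions), signs aside, the median is 8.3 kcal/mol for a reaction energy's shift and 0.5 kcal/mol for a difference's change, and 0.9 kcal/mol bounds the change in eight pairs out of ten; ranking is possible at B3LYP-D3(BJ)/def2-SVP for 438 pairs: at B3LYP-D3(BJ)/def2-TZVP the ranking comes out the same in 390, opposite in none, too close to call in 48; the pairs counted for the class include this pair.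

Looking ahead to the next pair of this class, take the difference as it stands at B3LYP-D3(BJ)/def2-SVP and use that value at B3LYP-D3(BJ)/def2-TZVP: eight pairs out of ten stay within 0.9 kcal/mol; the lower member stays the lower in 390 of 438 pairs that can be ranked; one reaction energy alone shifts by 8.3 kcal/mol in the median, at least double the 0.5 kcal/mol of a difference; the counts compare one setting with the other and give no verdict on either level.

This pair's own difference changes by 0.8 kcal/mol between the two settings, within the rule's 0.9 kcal/mol; the ranking is the same both times: the ethyl member lies lower at B3LYP-D3(BJ)/def2-SVP and at B3LYP-D3(BJ)/def2-TZVP.

How often such an estimate holds was counted on some computed cases of the class; for further cases it may hold less often.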